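What barrier does the step `O=C(C(F)(F)F)/[C:4](=[CH:6]\CCC[CH:5]=[CH2:8])[CH:3]=[CH2:7]>>O=C(C(F)(F)F)[C:4]1=[CH:3][CH2:7][CH2:8][C@H:5]2CCC[C@H:6]21` have at each level of theory applied to it, and how far does that number differ from level to level?

Two bonds have to be made, C6-C5 and C7-C8. As drawn, no bond has to be broken outright. C6-C4 drops to a single bond, C3-C7 drops to a single bond, C5-C8 drops to a single bond, and C4-C3 rises to a double bond. As drawn, from left to right, this step is an intramolecular Diels-Alder reaction. The reactant holds three double bonds between carbons: two of them lie along the chain C7, C3, C4 and C6, and the third joins C5 and C8. C4 also bears the carbonyl group with its trifluoromethyl group, and three methylene groups link C6 to C5. The product is a pair of fused rings, one of six carbons and one of five, and the carbonyl group stays on the ring of six. At the saddle point the ring fusion is cis.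

The saddle point and the minima on both sides were optimised at B3LYP-D3(BJ)/def2-SVP, and every other level here is a single point on those geometries. How high does the saddle point stand at the level of the geometry? What does each other level do to that number, and in which direction?

What follows is electronic energy at B3LYP-D3(BJ)/def2-SVP in the gas phase, with each barrier counted from the reactant at its lowest located minimum, wherever nothing else is named. Now the shifts. For one single-point level, going from B3LYP-D3(BJ)/def2-SVP to M06-2X/6-311+G(d,p)//B3LYP-D3(BJ)/def2-SVP, in electronic energy in the gas phase, raises the barrier, counted from the reactant at its lowest located minimum, by 2.9 kcal/mol. For the next, with its own basis set, going from B3LYP-D3(BJ)/def2-SVP to M06-2X/def2-TZVP//B3LYP-D3(BJ)/def2-SVP, in electronic energy in the gas phase, raises the barrier, counted from the reactant at its lowest located minimum, by 3.8 kcal/mol.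

And the barriers themselves? Level after level on the same structures (the saddle point and the minima on both sides, from B3LYP-D3(BJ)/def2-SVP), the barrier in electronic energy above the reactant at its lowest located minimum in the gas phase reads 17.2 kcal/mol at B3LYP-D3(BJ)/def2-SVP, 18.3 kcal/mol at B3LYP-D3(BJ)/def2-TZVP, 20.1 kcal/mol at M06-2X/6-311+G(d,p) and 21.0 kcal/mol at M06-2X/def2-TZVP.

Last comes the whole step. Its balance stands at a reaction energy that comes to -42.3 kcal/mol in electronic energy between the reactant and the product, each at its lowest located minimum at B3LYP-D3(BJ)/def2-SVP in the gas phase. Single points on the same minima bring a reaction energy that comes to -38.2 kcal/mol in electronic energy between the reactant and the product, each at its lowest located minimum at B3LYP-D3(BJ)/def2-TZVP//B3LYP-D3(BJ)/def2-SVP in the gas phase. The two remaining levels, in the same order as before, bring a reaction energy that comes to -44.4 kcal/mol in electronic energy between the reactant and the product, each at its lowest located minimum at M06-2X/6-311+G(d,p)//B3LYP-D3(BJ)/def2-SVP in the gas phase and a reaction energy that comes to -43.1 kcal/mol in electronic energy between the reactant and the product, each at its lowest located minimum at M06-2X/def2-TZVP//B3LYP-D3(BJ)/def2-SVP in the gas phase.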